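The reaction as drawn is `COc1ccccc1[S@@:1](=[O:6])[S:4][CH3:2]>>COc1ccccc1[S:1][OH:6].[S:4]=[CH2:2]`. In the reactant, S1 bears three groups: an aryl ring, the oxygen O6 by a double bond, and the sulfur S4. The aryl ring carries a methoxy group on the carbon next to the one joined to S1, and S1 is drawn as a stereocentre. S4 bears a methyl group, whose carbon is C2 and one of whose three hydrogens is H2. As drawn, from left to right, this step is a syn elimination of a thiosulfinate over five centres, giving a thiocarbonyl compound and a sulfenic acid. Two bonds break, C2-H2 and S4-S1, and the new O6-H2 bond forms. C2-S4 rises to a double bond, and S1-O6 drops to a single bond. At the saddle point the reacting atoms S1, O6, H2, C2 and S4 form a ring of five atoms. In the sulfenic acid `COc1ccccc1[S:1][OH:6]`, S1 is no longer a stereocentre and bears two groups, with O6 now a hydroxyl oxygen. In the thiocarbonyl compound `[CH2:2]=[S:4]`, C2 is a methylene end with two hydrogens. Measured from the reactant at its lowest located minimum, the two barriers share one level, B3LYP-D3(BJ)/def2-SVP in the gas phase, which also gave geometries and harmonic frequencies; in this class one molecule passes through the saddle point. Zero-point energy is what a molecule's vibrations keep at absolute zero; a barrier takes in its change from starting point to saddle point. The electronic barrier of this step, 17.6 kcal/mol, becomes 14.2 kcal/mol with zero-point energy: the correction amounts to -3.4 kcal/mol. In the 32 steps counted for this class the median correction is -3.6 kcal/mol, four in five from -3.7 kcal/mol to -3.3 kcal/mol; this step's correction lies inside that range. A margin of 0.3 kcal/mol around the electronic barrier less 3.6 kcal/mol took in at least four in five of these steps: keep it for a further step. Tried on this step: 17.6 kcal/mol with 3.6 kcal/mol taken off comes to 14.0 kcal/mol; the calculation gives 14.2 kcal/mol: 0.2 kcal/mol off, inside the margin. Oxidised sulfur needs a larger basis than def2-SVP. On the same geometries the more reliable ωB97M-V/def2-TZVP gives this step an electronic barrier of 28.5 kcal/mol.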